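I start with the drawing, `[H]/[N:5]=[CH:1]/[CH:4](C)[CH2:3][CH2:8]N`. N5 is an imine nitrogen that carries one hydrogen and is double-bonded to C1. C1 is bonded to C4. C4 bears a methyl group and is bonded to the methylene carbon C3. C3 is bonded to C8, and C8 bears an amino group and the hydrogen H8.

Now the products, `C/[CH:4]=[CH:1]\[NH2:5]` and `N[CH:8]=[CH2:3]`. I compare atom by atom. H8 ends on N5, so N5-H8 forms and H8-C8 breaks. The chain is cut between C4 and C3, so C4-C3 breaks. C8-C3 rises to a double bond. C1-C4 rises to a double bond. N5-C1 drops to a single bond. One molecule becomes two, each with an amino group on an alkene carbon.

I count the reacting atoms: N5, C1, C4, C3, C8, H8. At the saddle point they form a ring of six atoms. I take that as settled and move on.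

The saddle point and the minima on both sides were optimised at B3LYP-D3(BJ)/def2-SVP. Every other level is a single point on those geometries. What is open? How high is the barrier at the geometry's own level? What does each of the other levels give for it? How many kilocalories lie between them?

I fix the convention before any energy: what follows is electronic energy at B3LYP-D3(BJ)/def2-SVP in the gas phase wherever nothing else is named, with each barrier counted from the minimum at the reactant end of the path.

Barriers come before anything else. I take the levels in the order of their names, and in the calculation the barrier in electronic energy above the minimum at the reactant end of the path in the gas phase, always with the saddle point and the minima on both sides as optimised at B3LYP-D3(BJ)/def2-SVP, comes to 51.3 kcal/mol at B3LYP-D3(BJ)/def2-SVP, 52.4 kcal/mol at B3LYP/def2-SVP, 55.9 kcal/mol at M06-2X/def2-TZVP and 57.9 kcal/mol at ωB97M-V/def2-TZVP.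

Next the reaction energies, in the same order. The geometry's own level gives a 12.6 kcal/mol reaction energy in electronic energy between the minima at the two ends of the path at B3LYP-D3(BJ)/def2-SVP in the gas phase. The same functional with the dispersion term left off gives an 11.0 kcal/mol reaction energy in electronic energy between the minima at the two ends of the path at B3LYP/def2-SVP//B3LYP-D3(BJ)/def2-SVP in the gas phase. Then I find a 13.3 kcal/mol reaction energy in electronic energy between the minima at the two ends of the path at M06-2X/def2-TZVP//B3LYP-D3(BJ)/def2-SVP in the gas phase. The remaining level yields a 14.9 kcal/mol reaction energy in electronic energy between the minima at the two ends of the path at ωB97M-V/def2-TZVP//B3LYP-D3(BJ)/def2-SVP in the gas phase.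

Now the shifts against the geometry's own level. For this saddle point, going from B3LYP-D3(BJ)/def2-SVP to M06-2X/def2-TZVP//B3LYP-D3(BJ)/def2-SVP, in electronic energy in the gas phase, raises the barrier, counted from the minimum at the reactant end of the path, by 4.5 kcal/mol. For the remaining level, going from B3LYP-D3(BJ)/def2-SVP to ωB97M-V/def2-TZVP//B3LYP-D3(BJ)/def2-SVP, in electronic energy in the gas phase, raises the barrier, counted from the minimum at the reactant end of the path, by 6.6 kcal/mol.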